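Frontier orbital energies are the place to begin with the step `O=C1CC[N+:5](=[CH2:7])[N-:3]1.CC/[CH:4]=[N:1]/C>>CC[C@@H:4]1[CH2:7][N:5]2CCC(=O)[N:3]2[N:1]1C`, in which partner A is `[CH2:7]=[N+:5]1CCC(=O)[N-:3]1`, which bears N3, N5 and C7, and partner B is `CC/[CH:4]=[N:1]/C`, which bears N1 and C4. Partner A has the HOMO of partner A at -6.2 eV at B3LYP-D3(BJ)/def2-SVP and the LUMO of partner A at -1.7 eV at B3LYP-D3(BJ)/def2-SVP. Partner B has the HOMO of partner B at -6.7 eV at B3LYP-D3(BJ)/def2-SVP and the LUMO of partner B at 0.0 eV at B3LYP-D3(BJ)/def2-SVP. Which occupied orbital lies nearer to the empty orbital of the other molecule? The gap from the HOMO of partner B to the LUMO of partner A at B3LYP-D3(BJ)/def2-SVP, 5.0 eV, is smaller than the gap from the HOMO of partner A to the LUMO of partner B at B3LYP-D3(BJ)/def2-SVP, 6.2 eV.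

As drawn, from left to right, this step is a 1,3-dipolar cycloaddition of an azomethine imine to an imine. This way round is one of two ways in which these two partners could add; calculation alone does not settle which way such partners take in an experiment.

The drawn structures come next. The ring of partner A has five atoms. In that ring, N3 carries the formal negative charge and is bonded to the carbonyl carbon, while N5 carries the formal positive charge and a double bond to the methylene carbon C7. In partner B, C4 bears the ethyl group and a double bond to N1, and N1 bears the methyl group. C7-C4 and N3-N1 are the two new bonds. C7-N5 drops to a single bond, and C4-N1 drops to a single bond. The product is drawn with two five-membered rings that share a nitrogen-nitrogen bond.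

Three questions are open here. How far has each new bond come at the saddle point, does one of them lead, and which partner gives up electrons? For the language of what comes next, by bond order is meant the Wiberg bond order in the IAO basis, by charge the IAO charge, at B3LYP-D3(BJ)/def2-SVP.

The exo saddle point shows lengths of 1.88 Å for C7-C4 and 2.42 Å for N3-N1 at the transition state. The product has C7-C4 at 1.55 Å at the product end of the path and N3-N1 at 1.41 Å. How far has each new bond come? C7-C4 stands at 57% of its change in bond order at the transition state, and N3-N1 stands at 26% of its change in bond order. As for the sequence, along the path C7-C4 changes before N3-N1. The optimised structure has C7-N5 with a bond order of 1.25 at the transition state and C4-N1 with a bond order of 1.43. Where does this point lie between the two ends? The two forming bonds have made 42% of their change in bond order on average, and this is a central transition state. How many stages does the path have? The path runs in one stage.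

Which way has charge moved at the saddle point? Partner A has given up 0.08 e of charge at the transition state, and partner B has taken up 0.08 e of charge at the transition state. At the nitrogen of partner A that receives the new bond, the calculation has -0.35 e on N3 at the reactant end of the path and -0.26 e on N3 at the transition state.

Now the energies, for which the level is ωB97M-V/def2-TZVP//B3LYP-D3(BJ)/def2-SVP in the gas phase, the energies are given in free energy (low modes after Grimme, 1 atm) and a barrier is counted from the separated molecules, unless something else is named. How high is the barrier? The calculation arrives at a barrier of 39.9 kcal/mol in free energy (low modes after Grimme, 1 atm) above the separated molecules at ωB97M-V/def2-TZVP//B3LYP-D3(BJ)/def2-SVP in the gas phase. What does it cost, in electronic energy, to bend each partner into shape? The 16.8 kcal/mol of electronic energy to distort partner A, the 19.6 kcal/mol of electronic energy to distort partner B and the electronic interaction energy of -18.0 kcal/mol between them add up to the barrier of 18.4 kcal/mol in electronic energy above the separated molecules at B3LYP-D3(BJ)/def2-SVP in the gas phase. Where does the step end? The computed result is a 3.8 kcal/mol reaction energy in free energy (low modes after Grimme, 1 atm) between the separate, relaxed molecules of the two sides at ωB97M-V/def2-TZVP//B3LYP-D3(BJ)/def2-SVP in the gas phase.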